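`c1c(occ1)-c1c[c:5](ccc1)[C:2](=[O:1])[N:3]1[CH2:6]CC[C@H]([CH2:4]1)COc1ccc(cc1)Cl`

The bond C2-N3 is the part that turns in this molecule: `c1c(occ1)-c1c[c:5](ccc1)[C:2](=[O:1])[N:3]1[CH2:6]CC[C@H]([CH2:4]1)COc1ccc(cc1)Cl`. The step is a turn about the carbon-nitrogen bond in a tertiary amide. C2 carries the carbonyl oxygen O1 and a benzene ring attached through C5, and that ring holds a furan ring at its meta position. N3 sits in a piperidine ring and is bonded there to C4 and C6, and the ring carbon beside C4 bears a chlorophenoxymethyl arm. No bond forms or breaks in this step, and the start and the end share one drawing. The neural network potential OrbMol v2 produced both geometries and energies.

The forecaster began from the amide bond C2-N3, to which the lone pair on N3 gave partial double character, and reasoned that turning it would break that overlap and leave the nitrogen pyramidal at the transition state, with its lone pair lying roughly in the carbonyl plane. Several features seemed to lower the barrier against a simple dialkyl amide: the aryl ring on C2 competed weakly for the carbonyl, and crowding between that ring and the ring methylene groups destabilised the starting geometry, with part of that strain released at the top. The isolated molecule, with nothing around it to support the polar form, was taken to lower the barrier further, yet the alkyl arms on N3 donated well, and the forecaster still looked for a substantial value. The rotamers seemed to differ only in which ring methylene sat beside oxygen and which beside the aryl ring, and the substituent, set back from the amide plane and probably equatorial, promised little difference. A slight penalty went to the end, where the aryl ring faced C6 rather than C4, though the forecaster called this nearly a wash. At the saddle point, the bond C2-N3 was expected to lose its double-bond character and stretch toward a single-bond length.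

Gas-phase electronic energy is meant, counted from the starting form, save where noted. The path passes through a saddle point 11.6 kcal/mol above the start in electronic energy. The path was traced from a single initial conformer. For the barrier in electronic energy the forecast came to 14.0 kcal/mol, 2.4 kcal/mol too high. Thermal corrections give a barrier of 11.9 kcal/mol in free energy at 298 K, low modes treated after Grimme. The end lies 2.0 kcal/mol below the start in electronic energy. The guess for the end minus the start in electronic energy, 0.2 kcal/mol, lay 2.2 kcal/mol too high. In free energy at 298 K the end lies at -1.5 kcal/mol against the start. The end state faces 13.6 kcal/mol in electronic energy for the reverse step. The side of O1 is held by C6 at the start and by C4 at the end.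

The geometry along the path comes next. C2-N3 passes from 1.37 Å through 1.44 Å in the transition state to 1.36 Å. For the axis at the saddle point the guess was 1.45 Å, 0.01 Å too long. At the start the sum of the three bond angles at N3 is 357°, at the saddle point about 335°, at the end 358°. At the start the torsion angle O1-C2-N3-C6 is about 0°, at the transition state 62°, at the end about 160°. The dihedral angle O1-C2-N3-C4 runs from about -160° through -62° at the transition state to about -5°. At the saddle point both groups on N3 lean toward O1, one on each face of the carbonyl plane. C2-O1 passes from 1.22 Å at the start to 1.21 Å at the saddle point and to 1.22 Å at the end. At the start C2-C5 is 1.50 Å, at the transition state 1.49 Å, at the end 1.50 Å. C2-C5 turns as well on the way. The potential imitates ωB97M-V with def2-TZVPD. The path described here runs in one sense of rotation. Just one of the two paths over the top was calculated.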